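In the reaction `CC(=O)/[CH:9]=[N+:6](/C)[O-:2].COC[N:5]=[CH2:8]>>COC[N:5]1[O:2][N:6](C)[C@H:9](C(C)=O)[CH2:8]1`, the left-hand molecule carries an acetyl group and a hydrogen on C9 and a methyl group on N6, which is also bonded to O2; the right-hand molecule carries a methoxymethyl group on N5, and C8 is a methylene end. The step drawn here, read from left to right, is a 1,3-dipolar cycloaddition of a nitrone to an imine. This way round is one of two ways in which these two partners could add; calculation alone does not settle which way such partners take in an experiment. In the nitrone, C9-N6 is drawn as a double bond, N6 bears the formal positive charge and O2 the formal negative charge. In the imine, C8-N5 is drawn as a double bond. Two bonds form: C9-C8 links the nitrone carbon to the imine carbon, and O2-N5 links the nitrone oxygen to the imine nitrogen. C9-N6 drops to a single bond, and C8-N5 drops to a single bond. The product `COC[N:5]1[CH2:8][C@@H:9](C(C)=O)[N:6](C)[O:2]1` is an uncharged five-membered ring, closed by the two new bonds: O2 stands between N5 and N6, and C8 stands between N5 and C9, which is now a stereocentre. The two barriers told here count from the separated molecules; in this class two molecules meet at the saddle point; all at B3LYP-D3(BJ)/def2-SVP in the gas phase, the geometries and harmonic frequencies too. The transition state computed for this step is the endo one; the exo one lies lower in energy. Vibrations keep half a quantum each even at absolute zero: the zero-point energy; its change on the way to the saddle point goes into the barrier. A correction of +1.5 kcal/mol leads from this step's barrier of 15.6 kcal/mol in electronic energy to 17.1 kcal/mol with zero-point energy. Counted over 65 of the class's steps, the correction has a median of +2.0 kcal/mol; the middle four fifths reach from +1.6 kcal/mol to +2.2 kcal/mol; the step told here lies under that range. An estimate for a further step of the class: its electronic barrier and 2.0 kcal/mol on top, give or take 0.4 kcal/mol; at least four counted steps in five bear that out. Applied here the rule yields 17.6 kcal/mol, the calculation 17.1 kcal/mol; that leaves 0.5 kcal/mol, which is outside the margin.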